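`[CH:3]#[N+:4][CH2-:6].c1ccc([C:9]#[CH:1])nc1>>c1ccc([C:9]2=[CH:1][CH:3]=[N:4][CH2:6]2)nc1`

`[CH:3]#[N+:4][CH2-:6].COC[C:9]#[CH:1]>>COC[C:9]1=[CH:1][CH:3]=[N:4][CH2:6]1`

Taken from left to right as drawn, each of the two reactions is a 1,3-dipolar cycloaddition of a nitrile ylide to an alkyne.

The 2-pyridyl member and the methoxymethyl member have the same nitrile ylide on the left-hand side: C3, a carbon with one hydrogen, is triple-bonded to N4, and N4 is bonded to the methylene end C6, with a formal plus charge on N4 and a formal minus charge on C6. Beside it stands a terminal alkyne in each member, with C1 as the carbon that carries the hydrogen and C9 as the carbon that carries the group. The right-hand side of each member is one molecule, a five-membered ring of C9, C1, C3, N4 and C6. Two new bonds stand there: C3-C1 forms and C6-C9 forms. Every pair of atoms bonded on the left-hand side is still bonded on the right-hand side. C1-C9 is a triple bond on the left-hand side and a double bond in the ring; the carbon-nitrogen triple bond of the ylide is a double bond in the ring, and the formal charges are gone. The one group that changes sits on C9, an atom whose bonds change, on each side. In the 2-pyridyl member, C9 carries a pyridine ring through the ring carbon next to the ring nitrogen. In the methoxymethyl member, C9 carries a methylene carbon bonded to the oxygen of a methoxy group.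

A difference of 1.0 kcal/mol or less is too close to call; above that, the lower reaction energy is the more negative or less positive one; gas phase and electronic energy are common to the four reaction energies; at neither level is a structure relaxed again: reactants and products stand as optimised at B3LYP-D3(BJ)/def2-SVP; either member's reaction energy is a difference between the separate, relaxed molecules of the two sides: right-hand side less left-hand side. At B3LYP/def2-SVP the reaction energy of the 2-pyridyl member is -91.5 kcal/mol and that of the methoxymethyl member -88.8 kcal/mol: a difference of 2.7 kcal/mol, and the 2-pyridyl member lies lower. At B3LYP-D3(BJ)/def2-SVP the 2-pyridyl member shows a reaction energy of -97.3 kcal/mol, the methoxymethyl member one of -94.3 kcal/mol; the two differ by 3.0 kcal/mol, with the 2-pyridyl member the lower. The difference, the methoxymethyl member's reaction energy less the 2-pyridyl member's, is what a formal exchange would cost or give: the methoxymethyl member's reaction forwards together with the 2-pyridyl member's backwards. The shifts from B3LYP/def2-SVP to B3LYP-D3(BJ)/def2-SVP are -5.8 kcal/mol (the 2-pyridyl member) and -5.5 kcal/mol (the methoxymethyl member); with its sign, the difference is +2.7 kcal/mol before and +3.0 kcal/mol after the change, 0.3 kcal/mol apart. In this class, where 330 pairs of 305 reactions are counted, signs aside, the median is 7.0 kcal/mol for a reaction energy's shift and 0.7 kcal/mol for a difference's change, and 1.4 kcal/mol bounds the change in eight pairs out of ten; a lower member can be named at B3LYP/def2-SVP in 218 pairs: at B3LYP-D3(BJ)/def2-SVP the same member is lower in 161, the other in 1, and the call is too close in 56; this pair was itself counted for the class. Looking ahead to the next pair of this class, the difference at B3LYP-D3(BJ)/def2-SVP can be put equal to the one at B3LYP/def2-SVP, a rule that is off by 1.4 kcal/mol or less eight times out of ten; the lower member stays the lower in 161 of 218 pairs that can be ranked; a difference changes by 0.7 kcal/mol in the median, a reaction energy on its own shifts by 7.0 kcal/mol: at least twice as much; the counts compare one setting with the other and give no verdict on either level. For this pair the rule is off by 0.3 kcal/mol, a miss within the 1.4 kcal/mol that covers eight pairs in ten; the ranking is the same both times: the 2-pyridyl member lies lower at B3LYP/def2-SVP and at B3LYP-D3(BJ)/def2-SVP.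

How often such an estimate holds was counted on some computed cases of the class; for further cases it may hold less often.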